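Which bonds have to be made, and which change their order, in `C/[N+:2]([CH2-:8])=[CH:6]/C#N.C[C:3](C#N)=[CH2:9]>>C[N:2]1[CH2:8][C@@:3](C)(C#N)[CH2:9][C@@H:6]1C#N`? C6-C9 and C8-C3 are the two bonds that form, and C9-C3 and N2-C6 each drop to a single bond. As drawn, from left to right, this step is a 1,3-dipolar cycloaddition of an azomethine ylide to an alkene.

What is the ylide `C/[N+:2]([CH2-:8])=[CH:6]/C#N`? Its chain of three atoms runs C8, N2, C6. C8 is a methylene end with a formal negative charge. N2 carries the formal positive charge and a methyl group, and a double bond joins it to C6. C6 bears one hydrogen and a cyano group.

What is the alkene `C[C:3](C#N)=[CH2:9]`? Its double bond links C3 and C9. C9 is a methylene end with two hydrogens. C3 bears a methyl group and a cyano group and has no hydrogen.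

Which end meets which? The methylene end of the ylide, C8, bonds to C3, the alkene carbon with the two substituents. The methylene end of the alkene, C9, bonds to C6. C9 therefore stands between the two carbons that bear cyano groups.

What is new in the product `C[N:2]1[CH2:8][C@@:3](C)(C#N)[CH2:9][C@@H:6]1C#N`? It has a five-membered ring of N2, C8, C3, C9 and C6, and both formal charges are gone. C3 is now a quaternary carbon with its methyl and cyano groups, C6 bears its hydrogen and cyano group beside N2, and N2 is a neutral ring nitrogen with its methyl group. C8 and C9 are ring methylene groups, and the drawing fixes the configuration at C3 and at C6.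

On geometries from B3LYP-D3(BJ)/def2-SVP throughout: electronic energies in the gas phase, with barriers from the complex of the two partners. The two molecules first bind to a complex that lies 9.7 kcal/mol below them at B3LYP-D3(BJ)/def2-SVP; the saddle point lies above that complex and 4.5 kcal/mol below the separated molecules: hence the barriers here count from the complex. Keep basis-set superposition in mind: with a double-zeta basis, partners that sit close use each other's basis functions, so the complex and the saddle point both come out a few kcal/mol too low relative to the separated molecules.

This step's barrier is 5.2 kcal/mol at B3LYP-D3(BJ)/def2-SVP and 6.7 kcal/mol at B3LYP-D3(BJ)/def2-TZVP: it moves by +1.5 kcal/mol. That move has a median of +1.4 kcal/mol in its class (308 steps computed alike) and runs from +0.8 kcal/mol to +1.9 kcal/mol in eight of ten: this step lies inside that span. The barrier at B3LYP-D3(BJ)/def2-SVP with the class's median added came within 0.6 kcal/mol of the barrier at B3LYP-D3(BJ)/def2-TZVP in eight of ten or more of these steps: allow for as much on a next step of the class. For this step the sum is 6.6 kcal/mol and the barrier at B3LYP-D3(BJ)/def2-TZVP 6.7 kcal/mol: 0.1 kcal/mol apart, within the allowance; taken as it is, the barrier at B3LYP-D3(BJ)/def2-SVP misses that at B3LYP-D3(BJ)/def2-TZVP by 1.5 kcal/mol; this step is itself among the 308 steps counted.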